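What does each level of theory in this calculation do to the barrier of the step drawn below, and how high is the barrier at each level?

In `C[c:7]1nc[cH:9][n:2][n:3]1.COc1cccc([C:8]#[CH:6])c1>>COc1cccc(-[c:8]2[c:7](C)nc[cH:9][cH:6]2)c1.[N:2]#[N:3]`, the left-hand molecule is a six-membered ring holding three nitrogen atoms: a methyl group sits on C7, which is bonded to N3, and a hydrogen sits on C9, which is bonded to N2, while N2 and N3 are neighbours. The partner is an alkyne: C6 carries a hydrogen, and C8 carries a phenyl ring with a methoxy group in the meta position. As drawn, C7-C8 forms and C9-C6 forms, while C7-N3 breaks and N2-C9 breaks. N2 and N3 leave as dinitrogen. The six-membered ring of the product holds one nitrogen atom, with the methyl group on C7 and the aryl ring on the neighbouring C8. The step drawn here, read from left to right, is a Diels-Alder reaction of a triazine or pyridazine with an alkyne in which dinitrogen leaves in the same kinetic step. From the saddle point the path followed at this level leads down to the aromatic ring and dinitrogen and passes the bicyclic adduct's geometry without stopping at a minimum.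

The saddle point and the minima on both sides were optimised at B3LYP-D3(BJ)/def2-SVP, the geometry's own level; each other level in this answer is a single point on those geometries. Three things stay open. What does going from the geometry's own level to each of the others do to the barrier? What is the barrier itself at each level? And what reaction energy does each level give? Unless something else is named, barriers are counted from the separated molecules and given in electronic energy, in the gas phase, at B3LYP-D3(BJ)/def2-SVP.

Take the pair of levels that share one functional and differ in basis set. From B3LYP-D3(BJ)/def2-SVP to M06-2X/6-311+G(d,p)//B3LYP-D3(BJ)/def2-SVP the barrier, counted from the separated molecules, rises by 3.5 kcal/mol; both barriers are in electronic energy in the gas phase. With the other basis set of that pair, from B3LYP-D3(BJ)/def2-SVP to M06-2X/def2-TZVP//B3LYP-D3(BJ)/def2-SVP the barrier, counted from the separated molecules, rises by 5.8 kcal/mol; both barriers are in electronic energy in the gas phase. Of the two levels left, one shares its basis set with the geometry's own level, and there from B3LYP-D3(BJ)/def2-SVP to PBE0-D3(BJ)/def2-SVP//B3LYP-D3(BJ)/def2-SVP the barrier, counted from the separated molecules, falls by 3.0 kcal/mol; both barriers are in electronic energy in the gas phase. The remaining level shares its basis set with the second of the pair, and for it from B3LYP-D3(BJ)/def2-SVP to ωB97X-D/def2-TZVP//B3LYP-D3(BJ)/def2-SVP the barrier, counted from the separated molecules, rises by 6.8 kcal/mol; both barriers are in electronic energy in the gas phase.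

With the shifts told, the barriers themselves come in the same order of levels. Keeping the structures of the saddle point and of the minima on both sides as B3LYP-D3(BJ)/def2-SVP gave them, the barrier in electronic energy above the separated molecules in the gas phase is 18.2 kcal/mol at B3LYP-D3(BJ)/def2-SVP, 21.7 kcal/mol at M06-2X/6-311+G(d,p), 24.0 kcal/mol at M06-2X/def2-TZVP, 15.2 kcal/mol at PBE0-D3(BJ)/def2-SVP and 25.0 kcal/mol at ωB97X-D/def2-TZVP.

Now the reaction energies. For the overall change, the calculation has a reaction energy that comes to -95.0 kcal/mol between the separate, relaxed molecules of the two sides, in electronic energy at B3LYP-D3(BJ)/def2-SVP in the gas phase. The pair sharing one functional gives a reaction energy that comes to -97.0 kcal/mol between the separate, relaxed molecules of the two sides, in electronic energy at M06-2X/6-311+G(d,p)//B3LYP-D3(BJ)/def2-SVP in the gas phase and a reaction energy that comes to -96.3 kcal/mol between the separate, relaxed molecules of the two sides, in electronic energy at M06-2X/def2-TZVP//B3LYP-D3(BJ)/def2-SVP in the gas phase. The other two levels give a reaction energy that comes to -96.8 kcal/mol between the separate, relaxed molecules of the two sides, in electronic energy at PBE0-D3(BJ)/def2-SVP//B3LYP-D3(BJ)/def2-SVP in the gas phase and a reaction energy that comes to -97.1 kcal/mol between the separate, relaxed molecules of the two sides, in electronic energy at ωB97X-D/def2-TZVP//B3LYP-D3(BJ)/def2-SVP in the gas phase.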